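Seeing `N[C:4]1=[CH:2][CH2:1][C:8]1=O` beside `[CH2:1]=[CH:2][C:4](N)=[C:8]=O`, the forecaster thought at once of a four-membered ring that opens in a single electrocyclic event. The drawn structures say what has to happen. The ring is made of C1, C2, C4 and C8. C4 carries the amino group, C8 carries the carbonyl oxygen, and C1 is a methylene carbon. One ring bond, C1-C8, breaks. C1-C2 rises to a double bond, C4-C2 drops to a single bond, and C8-C4 rises to a double bond, so that C8 ends as the central carbon of a cumulated unit with oxygen on one side and C4 on the other. The labelled reaction is `N[C:4]1=[CH:2][CH2:1][C:8]1=O>>N[C:4](=[C:8]=O)[CH:2]=[CH2:1]`.

The forecaster reasoned that opening the small ring should help the reaction along, while it expected the making of a high-energy cumulated group to oppose it. The forecaster argued that the amino group would stabilize the starting ring by donation toward the carbonyl group, which is a mistake, since an amino group on C4 donates toward C2 and not into the carbonyl. It reasoned, again mistakenly, that the same nitrogen should also stabilize the open product by donation into the cumulated unit; that unit is a ketene, which a lone-pair donor tends to destabilize. The forecaster concluded that these two supposed effects would roughly cancel, so the barrier was expected to lie close to that of the parent ring opening. A slight lowering was thought to be possible because, on the same mistaken reasoning, donation from the nitrogen lone pair could assist the cumulated character as it develops. On geometry, the forecaster held that the breaking bond would have to stretch considerably before the new pi system is established. The forecaster pictured a separation beyond a bonding distance, yet it expected that separation to stay short of the open geometry. Bond stretching and pi reorganization were both expected to be about midway, so the forecaster judged that the saddle point would be central.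

The calculation locates a saddle point in which the reacting atoms form a ring of four atoms, with a single imaginary frequency of 588i cm-1. The breaking bond starts with C1-C8 at 1.56 Å at the reactant end of the path, and the saddle point has C1-C8 at 2.17 Å at the transition state. How the electrons have moved by then is read from bond orders and charges: the charges are IAO charges and the bond orders are of Wiberg's kind, in the IAO basis, at B3LYP-D3(BJ)/def2-SVP. The calculation gives a bond order of 0.42 for C1-C8 at the transition state, and C1-C8 has made 60% of its change in bond order. Around the remaining three bonds of the ring it gives a bond order of 1.39 for C1-C2, a bond order of 1.37 for C4-C2 and a bond order of 1.25 for C8-C4. As for the sequence, along the path the bonds change in one stage. The two carbons that part carry -0.29 e on C1 at the reactant end of the path and 0.37 e on C8. The calculation then gives -0.36 e on C1 at the transition state and 0.33 e on C8.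

The next question is how high the saddle point stands. For the energies, barriers are counted from the minimum at the reactant end of the path; unless something else is named they are given in electronic energy, in the gas phase, at ωB97M-V/def2-TZVP//B3LYP-D3(BJ)/def2-SVP. The calculation gives a barrier of 33.2 kcal/mol in electronic energy above the minimum at the reactant end of the path at ωB97M-V/def2-TZVP//B3LYP-D3(BJ)/def2-SVP in the gas phase. How the methods compare is a separate matter: on this one geometry the barrier in electronic energy above the minimum at the reactant end of the path in the gas phase comes to 30.4 kcal/mol at B3LYP-D3(BJ)/def2-SVP, 33.0 kcal/mol at M06-2X/def2-TZVP and 33.2 kcal/mol at ωB97M-V/def2-TZVP. For the step as a whole the calculation gives a reaction energy of 11.8 kcal/mol in electronic energy between the minima at the two ends of the path at ωB97M-V/def2-TZVP//B3LYP-D3(BJ)/def2-SVP in the gas phase.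

The verdicts are taken guess by guess. On the height of the climb, the blind forecast of 30.0 kcal/mol for the barrier in electronic energy above the minimum at the reactant end of the path at ωB97M-V/def2-TZVP//B3LYP-D3(BJ)/def2-SVP in the gas phase came out 3.2 kcal/mol too low. On the breaking bond, the blind forecast of 2.15 Å for C1-C8 at the transition state came out 0.02 Å too short, which counts as a hit. On the place of the saddle point along the path, the blind forecast that the transition state would be central holds: the saddle point is central.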